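`C=C[N@@H+:6]([O-:4])[CH2:7]C`

Student: What happens to this rearrangement when the vinyl group on nitrogen is replaced by an isopropyl group?

Tutor: Begin with the bonds. C7-O4 forms and C7-N6 breaks, and that is the whole list. Written out for the vinyl member, the reaction is `C=C[N@@H+:6]([O-:4])[CH2:7]C>>C=C[NH:6][O:4][CH2:7]C`; for the isopropyl member it is `CC(C)[N@@H+:6]([O-:4])[CH2:7]C>>CC(C)[NH:6][O:4][CH2:7]C`. In each reactant N6 bears a formal positive charge and holds four neighbours: a hydrogen, the oxide oxygen O4 with its formal negative charge, the methylene carbon C7 of the ethyl group, and the group that varies. In each product the formal charges are gone, and the ethyl group is bonded through C7 to O4. The three reacting atoms, C7, O4 and N6, form a ring of three atoms at the saddle point.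

Now locate the change. The varied group is bonded directly to N6, an atom that gives up one of its bonds. It is one atom removed from both O4 and C7. That leaves several questions open. How high is each barrier? How far has the bond at N6 changed at each saddle point? How evenly do the two bonds change? Where does the energy of each product stand?

To talk about energies we need a convention: barriers are counted from the reactant as the data set optimised it on its own; unless something else is named they are given in electronic energy, in the gas phase, at B3LYP-D3/TZVP. The energies are the RGD1 data set's own, at B3LYP-D3/TZVP; the set assigned each saddle point to its reaction with a trained classifier and reports no path followed from any of them at a DFT level; bond orders and charges are ours, at B3LYP-D3(BJ)/def2-SVP on the data set's geometries. For the barrier, the calculation gives that going from the vinyl member to the isopropyl member raises the barrier in electronic energy at B3LYP-D3/TZVP in the gas phase (above the reactant as the data set optimised it on its own) by 4.3 kcal/mol, from 56.5 kcal/mol to 60.8 kcal/mol.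

Next, set the two saddle points side by side. A word on the yardstick: bond orders are Wiberg bond orders in the IAO basis, at B3LYP-D3(BJ)/def2-SVP on the data set's geometries. The bond to ask about next is C7-N6, the one that has the varied nitrogen as a partner. The calculation finds that the share of its change in bond order that C7-N6 has made at the transition state of the vinyl member, 55%, is larger than that at the transition state of the isopropyl member, 49%. Then comes the bond to oxygen and the average over the two bonds, where the calculation finds that the two members are about the same in the mean share of their change in bond order that the two forming and breaking bonds have made and the share of its change in bond order that C7-O4 has made, all at the transition state. On the general position, the transition state is central in both members. How evenly do the two bonds share the change in each member? According to the calculation, the synchronicity at the transition state of the isopropyl member, 0.84, is larger than that at the transition state of the vinyl member, 0.78.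

What remains is the product side of each reaction, with the ethyl group now on oxygen and the varied group on a neutral nitrogen. The calculation finds that the reaction energy in electronic energy at B3LYP-D3/TZVP in the gas phase (between the molecules of the two sides, each as the data set optimised it on its own) for the vinyl member, -17.8 kcal/mol, is lower than that for the isopropyl member, -10.9 kcal/mol.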